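Two bonds have to be made in `CC(=O)[C:5]#[N+:2][S-:4].COC[C:7]#[N:6]>>COC[c:7]1[s:4][n:2][c:5](C(C)=O)[n:6]1`: C5-N6 and S4-C7. As drawn, from left to right, this step is a 1,3-dipolar cycloaddition of a nitrile sulfide to a nitrile. What are you looking at on the left? The first molecule is the nitrile sulfide, a chain of C5, N2 and S4 with a triple bond C5-N2, a formal positive charge on N2 and a formal negative charge on S4. An acetyl group stands on C5, joined through its carbonyl carbon. And its partner? That is methoxyacetonitrile, whose cyano group holds the triple bond N6-C7; C7 carries a methoxymethyl group, and N6 is the end of the chain. Now look at the right. You find one molecule, a thiadiazole: a five-membered ring running S4, N2, C5, N6, C7 and back to S4. Which bonds are gone? None of them: the drawing shows no bond that breaks. In a Kekulé drawing of the ring, C5-N2 and N6-C7 are each a double bond. And the formal charges on N2 and S4? They are gone, and the ring is neutral as drawn. The geometries come from B3LYP-D3(BJ)/def2-SVP and stay the same at both levels; electronic energies in the gas phase are used throughout; each reaction energy is taken between the separate, relaxed molecules of the two sides. From B3LYP/def2-SVP to B3LYP-D3(BJ)/def2-SVP this step's reaction energy goes from -48.9 kcal/mol to -54.9 kcal/mol, a shift of -6.0 kcal/mol. Among the 61 steps counted for this class, the same change of level shifts the reaction energy by -7.0 kcal/mol in the median, by -7.8 kcal/mol to -5.9 kcal/mol in eight of ten; this step is among those counted and lies inside that span. With a further step of this class in hand, the reaction energy at B3LYP-D3(BJ)/def2-SVP is estimated as the one at B3LYP/def2-SVP less 7.0 kcal/mol, allowing 1.1 kcal/mol, as far as that span reaches from the median; the margin is on the shift between the two levels alone, not on how accurate either level is. Worked on this step, -48.9 kcal/mol less 7.0 kcal/mol makes -55.9 kcal/mol; at B3LYP-D3(BJ)/def2-SVP the calculation gives -54.9 kcal/mol; the difference, 1.0 kcal/mol, is inside the margin.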